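In `C[Se@@:8](=[O:4])[C@@:5](C)(C=O)[CH3:7]>>C[Se:8][OH:4].C[C:5](C=O)=[CH2:7]`, you have to make H7-O4 and break H7-C7 and C5-Se8. As drawn, from left to right, this step is a selenoxide syn elimination. What do you start from? The reactant `C[Se@@](=O)C(C)(C)C=O` has Se8 bonded to a methyl group, to O4 and to C5. And C5? It carries a methyl group, an aldehyde group, Se8 and C7, and C7 is a methyl carbon that holds H7. Se8-O4 drops to a single bond, and C7-C5 rises to a double bond. What comes out? You get two molecules: `C[Se:8][OH:4]`, with the former H7 now on O4, and the aldehyde `[CH2:7]=[C:5](C)C=O`. At the saddle point the reacting atoms form a ring of five atoms, and the shape is s-trans: the non-reacting carbonyl group on C5 has its oxygen on the side of its bond to C5 away from the forming double bond C7-C5. Barriers are told in electronic energy, at B3LYP-D3(BJ)/def2-SVP; as its zero a barrier has the reactant at its lowest located minimum; every structure stays as optimised in the gas phase; a solvent model changes the energy alone. This step's barrier stands at 13.3 kcal/mol in the gas phase and at 13.8 kcal/mol in a conductor-like polarizable continuum model of toluene: a change of +0.5 kcal/mol. Across the 134 steps counted in this class, a median shift of +1.1 kcal/mol is found, and a span of +0.4 kcal/mol to +1.5 kcal/mol for eight of ten; this step is one of the counted; it lies within that span. Turning to a further step of this class, to get the barrier in the conductor-like model of toluene, add 1.1 kcal/mol to the one in the gas phase; the margin on that is 0.7 kcal/mol, the span's greatest distance from the median; the margin is on the shift alone, not on how true the continuum model is; more than half of the median shift is margin here (0.7 kcal/mol of 1.1 kcal/mol): the direction carries to a further step, the size much less so. Worked through for this step, 13.3 kcal/mol plus 1.1 kcal/mol equals 14.4 kcal/mol; in the conductor-like model of toluene the calculation finds 13.8 kcal/mol, so that 0.6 kcal/mol lies between the two, inside the margin; had nothing been added, only 0.5 kcal/mol would lie between the two: this step is served better without the rule. B3LYP-D3(BJ)/def2-SVP puts this step's gas-phase barrier too low: on the same geometries ωB97M-V/def2-TZVP gives 22.6 kcal/mol.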